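Which groups sit on or next to the reacting atoms can be read off the reaction as drawn, `COC(=O)C[N+:8](=[CH2:3])[O-:2].CC[C:6]#[CH:5]>>CC[C:6]1=[CH:5][O:2][N:8](CC(=O)OC)[CH2:3]1`. The step drawn here, read from left to right, is a 1,3-dipolar cycloaddition of a nitrone to an alkyne. The nitrone bears its formal positive charge on N8 and its formal negative charge on O2. Its carbon C3 is an unsubstituted methylene end, doubly bonded to N8. N8 also carries a methylene group that is joined to the carbonyl carbon of a methyl ester. The second molecule is a terminal alkyne: C5 carries one hydrogen, and C6 carries an ethyl group. Two bonds form. The new bond C3-C6 joins the methylene end of the nitrone to the alkyne carbon with the ethyl group, and the new bond O2-C5 joins the nitrone oxygen to the terminal alkyne carbon. C3-N8 drops to a single bond, and C6-C5 is drawn as a double bond in the product. That product is an uncharged ring of five atoms, in the sequence O2, N8, C3, C6, C5. One level serves throughout, B3LYP-D3(BJ)/def2-SVP, and the energies are electronic; barriers are heights above the separated molecules; the structures are the gas-phase ones throughout, and a solvent model is laid on them in single-point calculations. For this step the calculation gives a barrier of 6.5 kcal/mol in the gas phase and of 8.9 kcal/mol in a conductor-like polarizable continuum model of toluene; that makes a shift of +2.4 kcal/mol. Taking the 474 counted steps of the class together, the shift of the barrier has +2.1 kcal/mol as its median and +1.3 kcal/mol to +2.7 kcal/mol as the span of eight in ten; this step belongs to those counted and lies within that span. Should a further step of the class come up, to get the barrier in the conductor-like model of toluene, add 2.1 kcal/mol to the one in the gas phase, plus or minus 0.8 kcal/mol, the span's greatest distance from the median; that margin is on the change of medium alone. Carried out on this step, the rule gives 6.5 kcal/mol plus 2.1 kcal/mol, that is 8.6 kcal/mol; the barrier computed in the conductor-like model of toluene is 8.9 kcal/mol, and that leaves 0.3 kcal/mol, inside the margin; with nothing added the gap would be 2.4 kcal/mol.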